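What can be read off the drawing before any number is known? The reactant `[CH2:1]=[CH:6][CH2:4][O:11][c:2]1[cH:9][cH:7][cH:3][cH:5][c:13]1OC(F)(F)F` is a benzene ring with two neighbouring oxygen substituents. C2 carries the ether oxygen O11, and O11 is bonded to the allyl chain through the methylene C4, which continues to C6 and ends in the terminal methylene C1. The ring carbon next to C2, C13, carries the trifluoromethoxy group. In the product `[CH2:4]=[CH:6][CH2:1][C@@:13]1(OC(F)(F)F)[CH:5]=[CH:3][CH:7]=[CH:9][C:2]1=[O:11]` the allyl group stands on C13, joined through C1, and C2 has become a carbonyl carbon. C13-C1 forms. O11-C4 breaks. C2-O11 rises to a double bond, C4-C6 rises to a double bond, and C6-C1 drops to a single bond. C13 ends with four substituents other than hydrogen and is a stereocentre. The six atoms O11, C4, C6, C1, C13 and C2 make up the reacting array, and the transition state has the chair shape.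

What would one say from the structures alone? The forecaster reasoned that the ring would have to give up its special stabilisation on the way to the saddle point, and it reasoned that the new carbonyl group would repay this only in part. It expected the barrier to stand above that of a simple allyl vinyl ether for this reason. The forecaster thought that the carbon-oxygen bond should be weak and that the oxygen should assist its cleavage. It expected the ring carbon to be reluctant to take up a fourth substituent, so the cleavage should run ahead of the bond making. The forecaster judged the step to be energetically costly toward the dienone, so the transition state should lie late. It expected a single saddle point and a path in one stage.

Two conventions have to be fixed before any value can be weighed. For the energies, barriers are counted from the minimum at the reactant end of the path; unless something else is named they are given in electronic energy, in the gas phase, at B3LYP-D3(BJ)/def2-SVP. For the bonds, the bond orders are of Wiberg's kind, in the IAO basis.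

Where do the two reacting bonds stand in the opening part of the path, and what has been paid by then? In the calculation, at 26% of the stretch of the path in which the bonds change the electronic energy at B3LYP-D3(BJ)/def2-SVP in the gas phase is 25.7 kcal/mol above the minimum at the reactant end of the path, with C13-C1 at 2.46 Å (bond order 0.12), O11-C4 at 1.86 Å (0.59).

The next thing to know is the height of the top. The path passes over a barrier in electronic energy above the minimum at the reactant end of the path at B3LYP-D3(BJ)/def2-SVP in the gas phase that comes to 32.5 kcal/mol. Single-point energies on the same geometries yield a barrier in electronic energy above the minimum at the reactant end of the path at ωB97M-V/def2-TZVP//B3LYP-D3(BJ)/def2-SVP in the gas phase that comes to 38.8 kcal/mol. On the height, the blind forecast of 34.0 kcal/mol for the barrier in electronic energy above the minimum at the reactant end of the path at B3LYP-D3(BJ)/def2-SVP in the gas phase was 1.5 kcal/mol too high, which counts as a hit.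

Where on the path does that top lie? According to the computed path, the transition state lies at 54% of the stretch of the path in which the bonds change. The blind forecast that the transition state would be late does not hold: judged by how far the bond changes have come, the transition state is central.

Do the two bonds change side by side? For the breaking bond, O11-C4 is half changed at 36% of the stretch of the path in which the bonds change; for the forming bond, C13-C1 is half changed at 63% of that stretch. The sequence: the blind forecast that O11-C4 would change before C13-C1 along the path holds: along the path C13-C1 lags behind O11-C4.

Is there anything between the top and the product that would divide the path? As to its shape, the forecast that the path would run in one stage holds: the path has a single stage.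

What remains is to look at the allyl group and the ring close to the product end, where at 96% of the stretch of the path in which the bonds change the electronic energy at B3LYP-D3(BJ)/def2-SVP in the gas phase is 19.2 kcal/mol above the minimum at the reactant end of the path, with C13-C1 at 1.65 Å (bond order 0.85), O11-C4 at 2.52 Å (0.04).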